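The first reaction is drawn as `O=[C:1]=[NH:4].C=[CH:12]NC(=O)O>>C=[C:12](NC(=O)O)[C:1](=O)[NH2:4]`, the second reaction as `CC1(C)O[CH:11](C)[C:5]1=O.[CH2:7]=[CH2:6]>>CC1(C)O[CH:11](C)[CH2:7][CH2:6][C:5]1=O`.

I take the first reaction now. One partner is isocyanic acid. C1 sits in the middle of it, doubly bonded to its oxygen and doubly bonded to N4, and N4 carries a hydrogen. The other partner is a vinyl carbamic acid. A methylene end is doubly bonded to C12. C12 carries H12 and a nitrogen, and that nitrogen carries the carbamic acid group. The hydrogens of this reaction sit on the methylene end, on C12, on both nitrogens and on the acid oxygen.

Now the bonds. I start at H12, the named hydrogen. What does it have to do to reach N4? It has to leave its carbon. C12-H12 breaks. N4-H12 forms. C12 then needs a new partner, and C1 is the one on offer. C1-C12 forms. C1-N4 drops to a single bond. All of this belongs to one step. At the saddle point the reacting atoms C1, N4, H12 and C12 form a ring of four atoms. I check the product. C1 keeps its oxygen and N4 now stands as the nitrogen of an amide group. That amide group hangs on C12. The alkene is still there at C12, and the carbamic acid group is untouched. What is new at the end is a carbon-carbon bond and an amide where the isocyanic acid was.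

Each barrier is counted from the separated molecules; all stand at ωB97M-V/def2-TZVP on geometries from B3LYP-D3(BJ)/def2-SVP in the gas phase. A frequency calculation at B3LYP-D3(BJ)/def2-SVP gives the zero-point and thermal terms; the temperature is 298.15 K. The barrier of the first reaction, kind by kind, in kcal/mol: 63.4 (electronic energy), 62.0 (with zero-point energy), 61.3 (enthalpy), 73.3 (free energy, harmonic, 1 atm), 71.8 (free energy, low modes after Grimme, 1 M).

Now the second reaction. One partner is a ring of four atoms: C5, C11, a ring oxygen and a carbon bearing two methyl groups. The oxygen joins C11 to the dimethyl carbon. C5 is a ketone carbon, and it joins the dimethyl carbon to C11. C11 carries a methyl group and a hydrogen. The other partner is ethylene, with C6 doubly bonded to C7.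

I look for the bond that opens. C11-C5 breaks. The two ethylene carbons enter the ring there. C11-C7 forms. C6-C5 forms. C6-C7 drops to a single bond. At the saddle point the reacting atoms C5, C6, C7 and C11 form a ring of four atoms.

I check the product as drawn. Its ring has six atoms: C5, C6, C7, C11, the oxygen and the dimethyl carbon. The ketone is still at C5 and the ether oxygen is still in the ring. The hydrogens all sit on carbon, on the methyl groups, on C11 and on the two ethylene carbons, and each one stays on the carbon that held it.

For the second reaction, in kcal/mol: 62.1 in electronic energy, 63.3 with zero-point energy, 62.3 as an enthalpy, 74.7 as a free energy (harmonic, 1 atm), 73.0 as a free energy (low modes after Grimme, 1 M). From 1 atm to 1 M both free-energy barriers fall by 1.9 kcal/mol at 298.15 K (RT ln 24.46): in each reaction two molecules become one saddle point. What is left of the last step once the standard state is set aside, about +0.4 in the first reaction and about +0.1 kcal/mol in the second, is the low modes' treatment after Grimme.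

I put the two drawings next to each other. Each makes a new carbon-carbon link, and each passes through a ring of four reacting atoms. There the likeness of the drawings ends. The first reaction carries a hydrogen from carbon to nitrogen and ends as an open chain with an amide and an acid group. The second reaction carries two carbons into a ring and ends as a larger ring with a ketone and an ether. Reading the changing bonds of both drawings, I note that one or more of the bonds that form or break in the first reaction end at a hydrogen atom, in the second reaction none does; both start from two molecules and end as one; the two are paired because their electronic barriers lie within 5.0 kcal/mol, their heavy atoms within three, they share no molecule and are not of one class. In electronic energy the first reaction's barrier is the higher by 1.3 kcal/mol; in free energy (low modes after Grimme, 1 M) the second reaction's is, by 1.2 kcal/mol: the order has turned round. Zero-point energy gives -2.6, the step to enthalpy +0.3, the step to free energy -0.4 and the last step +0.2 kcal/mol to the first reaction's barrier less the second's; a plus raises the first reaction's barrier against the second's. Of the four steps zero-point energy moves the gap most; that step leads in 57 of every 100 pairs of this kind (a hydrogen at the changing bonds in one reaction alone; both from two molecules to one) chosen as this one is, computed alike, in which one step leads at all. Adding zero-point energy moves the first reaction's barrier by -1.4 and the second reaction's by +1.2 kcal/mol: the first reaction's step is the lower.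

Back in the vinyl carbamic acid, C12-H12 sits at the inner alkene carbon, the carbon that carries the nitrogen of the carbamic acid group. As drawn, the first reaction starts with six bonds to hydrogen, the second with fourteen. Above 2,500 cm-1 the first reaction has six modes in the two separate molecules and five at the saddle point, the second fourteen and fourteen; in both the first count equals the number of bonds to hydrogen atoms; C12-H12, the one bond to hydrogen that breaks in the first reaction, stands beside one such mode that is missing at its saddle point; the second reaction has no bond to hydrogen that breaks and keeps every such mode. Of the two zero-point steps the modes above 2,500 cm-1 give -5.1 in the first reaction and +0.2 kcal/mol in the second, the lower in the first reaction; all other modes together give +3.7 in the first and +1.0 kcal/mol in the second. In this pair, as in 67 of 100 of its kind, the lower zero-point step is that of the reaction with a hydrogen among the atoms whose bonds form or break; here every pair of the kind is counted, whichever step leads, and only the two zero-point steps are compared. Stretches of bonds to hydrogen make up the modes above 2,500 cm-1; the first reaction's saddle point has one such stretch fewer than the two separate molecules, that of the bond to hydrogen that breaks, and that stretch's zero-point energy comes off the barrier; of the gap of 5.3 kcal/mol that the modes above 2,500 cm-1 put between the two zero-point steps, all other modes together close 2.7 kcal/mol again.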